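Notes on a hydrogen moving inside one molecule, drawn as `CC(=O)O/[C:5]([CH3:7])=[CH:3]/[CH:6]=[O:4]>>CC(=O)O[C:5](=[CH2:7])/[CH:3]=[CH:6]\[OH:4]`.

The forecaster thought at once of a methyl hydrogen that would travel to the carbonyl oxygen within the one molecule. As drawn, from left to right, this step is a [1,5] sigmatropic shift of hydrogen from a methyl group, cis to the carbonyl group, to the oxygen of an enone or enal, giving a dienol. Reading the drawing: C5 carries the acetoxy oxygen and the methyl carbon C7, a double bond joins C5 to C3, and C3 is joined to the carbonyl carbon C6, whose oxygen is O4. H7 starts on C7. H7-C7 breaks and H7-O4 forms in the same step. C7-C5 rises to a double bond, and C3-C6 rises to a double bond. C5-C3 drops to a single bond, and C6-O4 drops to a single bond. The acetoxy group stays on C5 at both ends, and both structures are neutral.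

The forecaster reasoned that nothing would leave the molecule. It reasoned that the barrier would hang mainly on the strength of the carbon-hydrogen bond being broken and on the cost of bringing a methyl hydrogen over to the oxygen. The forecaster pictured a conjugated reactant that would be stabilised by the acetoxy group donating into the enone. It pictured a product that would carry a double bond at C5 and an enol oxygen at O4, but mistook that double bond for an isolated one, when it is in fact conjugated with the enol's double bond. The forecaster reasoned that giving up the carbon-oxygen double bond for a carbon-carbon double bond would cost energy, and that the step would therefore run uphill. The forecaster concluded that an uphill hydrogen shift from a methyl group should put the transition state on the product side. It expected a late transition state, with the carbon-hydrogen bond well stretched and the new oxygen-hydrogen bond already fairly short. The forecaster assumed that the acetoxy group would help only mildly by loosening the methyl hydrogens. It expected the penalty of the shift itself to remain in the barrier.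

Now to the calculation. The setting, unless another is named: enthalpy, B3LYP-D3(BJ)/def2-TZVP//B3LYP-D3(BJ)/def2-SVP, the gas phase, with a barrier measured from the minimum at the reactant end of the path.

How high is the climb? On the geometries optimised at B3LYP-D3(BJ)/def2-SVP, the saddle point's and those of the minima on both sides, the barrier in enthalpy above the minimum at the reactant end of the path in the gas phase comes to 23.6 kcal/mol at B3LYP-D3(BJ)/def2-SVP, 26.0 kcal/mol at M06-2X/6-311+G(d,p), 28.4 kcal/mol at M06-2X/6-31G(d), 25.5 kcal/mol at M06-2X/def2-TZVP and 24.3 kcal/mol at B3LYP-D3(BJ)/def2-TZVP. The blind forecast of 37.0 kcal/mol for the barrier in enthalpy above the minimum at the reactant end of the path at B3LYP-D3(BJ)/def2-TZVP//B3LYP-D3(BJ)/def2-SVP in the gas phase came out 12.7 kcal/mol too high.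

For the two ends of the path, the calculation has a reaction energy of 10.3 kcal/mol at B3LYP-D3(BJ)/def2-TZVP//B3LYP-D3(BJ)/def2-SVP in the gas phase, in enthalpy, between the minima at the two ends of the path.

Two checks on the medium belong in these notes. In the first, the barrier, counted from the reactant at its lowest located minimum, rises by 1.3 kcal/mol on the way from the gas phase into the SMD (solvation model based on density) continuum model of acetonitrile, at B3LYP-D3(BJ)/def2-SVP, in electronic energy. In the second, the barrier, counted from the reactant at its lowest located minimum, moves by 0.7 kcal/mol on the way from the gas phase into the SMD (solvation model based on density) continuum model of toluene, at B3LYP-D3(BJ)/def2-SVP, in electronic energy: the two values count as about the same.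

And the shape of the path? The path runs in one stage.

What is the hydrogen doing at the saddle point? The breaking bond has H7-C7 measuring 1.10 Å at the reactant end of the path and H7-C7 measuring 1.42 Å at the transition state. The forecast of 1.42 Å for H7-C7 came out exactly right, which counts as a hit.

Now the oxygen side. The finished hydroxyl group has H7-O4 measuring 0.97 Å at the product end of the path, and the optimised saddle point has H7-O4 measuring 1.23 Å at the transition state. The forecast of 1.24 Å for H7-O4 came out 0.01 Å too long, which counts as a hit.

One convention for what comes next: by bond order is meant the Wiberg bond order in the IAO basis, by charge the IAO charge, at B3LYP-D3(BJ)/def2-SVP.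

Where do the charges go? The travelling atom runs from H7 with a charge of 0.17 e at the reactant end of the path to H7 with a charge of 0.27 e at the transition state. The carbon it leaves has C7 with a charge of -0.40 e at the reactant end of the path and C7 with a charge of -0.48 e at the transition state. The oxygen it reaches has O4 with a charge of -0.41 e at the reactant end of the path and O4 with a charge of -0.41 e at the transition state.

Bond orders at the saddle point, for the hydrogen's two partners: the structure carries an H7-O4 bond order of 0.44 and an H7-C7 bond order of 0.42.

And the heavy-atom frame? The frame carries a C7-C5 bond order of 1.35 and a C3-C6 bond order of 1.41. Beside them stand a C5-C3 bond order of 1.33 and a C6-O4 bond order of 1.43.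

Last question: where on the path does the saddle point sit? H7-O4 has made 53% of its change in bond order, and H7-C7 has made 57% of its change in bond order. H7-C7 and H7-O4 are about equally far along at the transition state. The two forming and breaking bonds have made 55% of their change in bond order on average at the transition state. The blind forecast that the transition state would be late does not hold: this is a central transition state.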